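`CO[Si:5]C.Brc1ccc([SiH3:6])cc1`

Si5-Si6 forms, Si5-H6 forms and Si6-H6 breaks in `CO[Si:5]C.Brc1ccc([SiH3:6])cc1>>CO[Si@H:5](C)[SiH2:6]c1ccc(Br)cc1`. Si5 carries a methoxy group and a methyl group and nothing else. Si6 carries a para-bromophenyl ring and three hydrogens, one of them H6. In the product, Si5 holds the methoxy group, the methyl group, the former H6 and Si6, while Si6 keeps the ring and two hydrogens. As drawn, from left to right, this step is an insertion of a silylene into the Si-H bond of a hydrosilane. How high is the barrier of this step? How far does that number move from one kind of energy to the next, and does the standard state move it at all?

One convention anchors the discussion: here the level is ωB97M-V/def2-TZVP//B3LYP-D3(BJ)/def2-SVP in the gas phase, energies are told in electronic energy and a barrier is measured from the complex of the two partners, save where something else is named. Counted that way, the step faces a 10.9 kcal/mol barrier above the complex of the two partners, in electronic energy at ωB97M-V/def2-TZVP//B3LYP-D3(BJ)/def2-SVP in the gas phase. Zero-point energy is the next term to place, and with it the step faces a 10.8 kcal/mol barrier above the complex of the two partners, in electronic energy with zero-point energy at ωB97M-V/def2-TZVP//B3LYP-D3(BJ)/def2-SVP in the gas phase. Going from electronic energy to electronic energy with zero-point energy at B3LYP-D3(BJ)/def2-SVP in the gas phase moves the barrier, counted from the complex of the two partners, by 0.1 kcal/mol: the two values count as about the same. The term after that is the heat taken up at constant pressure in passing from the starting minimum to the saddle point. In enthalpy the step shows a 9.7 kcal/mol barrier above the complex of the two partners, in enthalpy at ωB97M-V/def2-TZVP//B3LYP-D3(BJ)/def2-SVP in the gas phase. Going from electronic energy to enthalpy at B3LYP-D3(BJ)/def2-SVP in the gas phase lowers the barrier, counted from the complex of the two partners, by 1.2 kcal/mol. Free energy comes next, and the harmonic treatment brings a 12.8 kcal/mol barrier above the complex of the two partners, in free energy (harmonic, 1 atm) at ωB97M-V/def2-TZVP//B3LYP-D3(BJ)/def2-SVP in the gas phase. Going from electronic energy to free energy (harmonic, 1 atm) at B3LYP-D3(BJ)/def2-SVP in the gas phase raises the barrier, counted from the complex of the two partners, by 1.9 kcal/mol. Treating the low modes differently brings a 12.1 kcal/mol barrier above the complex of the two partners, in free energy (low modes after Grimme, 1 atm) at ωB97M-V/def2-TZVP//B3LYP-D3(BJ)/def2-SVP in the gas phase. The standard state is the remaining setting. On that change, the harmonic treatment stands at a 12.8 kcal/mol barrier above the complex of the two partners, in free energy (harmonic, 1 M) at ωB97M-V/def2-TZVP//B3LYP-D3(BJ)/def2-SVP in the gas phase. The low-mode treatment stands at a 12.1 kcal/mol barrier above the complex of the two partners, in free energy (low modes after Grimme, 1 M) at ωB97M-V/def2-TZVP//B3LYP-D3(BJ)/def2-SVP in the gas phase.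

Where does the step lead? The path has a -34.7 kcal/mol reaction energy between the minima at the two ends of the path, in electronic energy at B3LYP-D3(BJ)/def2-SVP in the gas phase. The same path has a -34.2 kcal/mol reaction energy between the minima at the two ends of the path, in electronic energy at ωB97M-V/def2-TZVP//B3LYP-D3(BJ)/def2-SVP in the gas phase.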